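Four bonds have to be dealt with in `C[Se:2]c1ccco1.CC(C)[C:1](=[O:8])[O:5][OH:6]>>C[Se@:2](c1ccco1)=[O:6].CC(C)[C:1]([OH:8])=[O:5]`: Se2-O6 and H6-O8 form, while O6-H6 and O6-O5 break. The step drawn here, read from left to right, is an oxidation of a selenide to the selenoxide by a peracid. Partner A is `C[Se:2]c1ccco1`, which bears Se2, and partner B is `CC(C)[C:1](=[O:8])[O:5][OH:6]`, which bears C1, O5, O6, H6 and O8.

Before any number, what can the drawing alone tell us? The ring in partner A is five-membered and holds one oxygen. Se2 bears that ring and a methyl group. In partner B, O6 carries H6 and is bonded to O5, and O5 is bonded to C1. C1 also carries O8 and an isopropyl group. On the product side, C1-O8 drops to a single bond and O5-C1 rises to a double bond. The drawing leaves several matters open. What do the four bonds look like at the saddle point? Does H6 travel along with the heavy atoms? Which partner gives electrons?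

Start with the geometry, the most direct evidence. The optimised saddle point has lengths of 2.24 Å for Se2-O6 and 1.70 Å for H6-O8 and 1.00 Å for O6-H6 and 1.82 Å for O6-O5 at the transition state. Those values mean little without a reference. For the breaking bonds, the path opens with O6-O5 at 1.43 Å at the reactant end of the path and O6-H6 at 0.99 Å. For the forming bonds, it closes with Se2-O6 at 1.67 Å at the product end of the path and H6-O8 at 1.02 Å.

A sceptic also wants a second yardstick. For the terms used from here on, by bond order is meant the Wiberg bond order in the IAO basis, by charge the IAO charge, at B3LYP-D3(BJ)/def2-SVP. How far has each bond come? Se2-O6 has covered 36% of the way to its product bond order at the transition state, and O6-O5 has covered 47% of the way to its product bond order. For the two bonds to hydrogen, H6-O8 has covered 12% of the way to its product bond order, and O6-H6 has covered 6% of the way to its product bond order.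

Does the hydrogen transfer keep pace with the heavy atoms? Along the path O6-H6 lags behind Se2-O6. Likewise, along the path O6-O5 changes before H6-O8. Along the path H6-O8 and O6-H6 change together. Are there separate stages, then? Along the path the bonds change in one stage. Where between reactant and product does the saddle point lie? The four forming and breaking bonds have made 25% of their change in bond order on average at the transition state, and this is an early transition state.

Now the electrons. The orbitals come in here: the gap from the HOMO of partner A to the LUMO of partner B at B3LYP-D3(BJ)/def2-SVP, 5.6 eV, is smaller than the gap from the HOMO of partner B to the LUMO of partner A at B3LYP-D3(BJ)/def2-SVP, 7.4 eV. The actual flow needs its own check: partner A has given up 0.43 e of charge at the transition state. On the selenium, the path opens with a charge of 0.23 e on Se2 at the reactant end of the path, and the saddle point has a charge of 0.54 e on Se2 at the transition state.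

Only now comes the height of the step. The level is ωB97M-V/def2-TZVP//B3LYP-D3(BJ)/def2-SVP in the gas phase, the energies are given in electronic energy and a barrier is counted from the complex of the two partners, unless something else is named. The climb comes out as a barrier of 22.5 kcal/mol at ωB97M-V/def2-TZVP//B3LYP-D3(BJ)/def2-SVP in the gas phase, in electronic energy, above the complex of the two partners. How much does that number depend on the functional? Level after level on the same structures (the saddle point and the minima on both sides, from B3LYP-D3(BJ)/def2-SVP), the barrier in electronic energy above the complex of the two partners in the gas phase reads 14.2 kcal/mol at B3LYP-D3(BJ)/def2-SVP, 10.6 kcal/mol at B3LYP-D3(BJ)/def2-TZVP, 24.9 kcal/mol at M06-2X/def2-TZVP, 20.6 kcal/mol at ωB97X-D/def2-TZVP and 22.5 kcal/mol at ωB97M-V/def2-TZVP. What does a surrounding medium do? Going from the gas phase to the SMD (solvation model based on density) continuum model of acetonitrile at B3LYP-D3(BJ)/def2-SVP, in electronic energy, lowers the barrier, counted from the complex of the two partners, by 3.0 kcal/mol. And where does the step end? The path finishes with a -35.1 kcal/mol reaction energy at ωB97M-V/def2-TZVP//B3LYP-D3(BJ)/def2-SVP in the gas phase, in electronic energy, between the minima at the two ends of the path.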